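`C[C@H:4]([CH:6]=[O:2])[CH2:3][OH:5]`

Start with what's drawn: C4 carries a methyl group, one hydrogen, the aldehyde carbon C6 and the methylene carbon C3, and C3 carries the hydroxyl oxygen O5: `C[C@H:4]([CH:6]=[O:2])[CH2:3][OH:5]>>C/[CH:4]=[CH:6]/[OH:2].[O:5]=[CH2:3]`. Sorted by what happens to the bonds, this step stands with steps that start from one molecule, from two public data sets, recomputed at one level, in which likewise a hydrogen-oxygen bond forms, a carbon-carbon bond breaks, a hydrogen-oxygen bond breaks, a carbon-carbon single bond becomes a double bond, a carbon-oxygen single bond becomes a double bond and a carbon-oxygen double bond becomes a single bond. For the class it counts which bonds change and which of them share an atom, nothing else in the molecule; no member has more than 10 non-hydrogen atoms. The reactant is a hydroxy aldehyde, and C4 is its stereocentre as drawn. H5 sits on O5, and O2 is the carbonyl oxygen on C6. Three carbons, C6, C4 and C3, lie between the two oxygens. O5-H5 breaks and O2-H5 forms. C4-C3 breaks, and that single cut gives two molecules. C3-O5 rises to a double bond: the fragment of C3, O5 and two hydrogens is formaldehyde. C4-C6 rises to a double bond and C6-O2 drops to a single bond, and the other fragment is an enol. In it C4 bears the methyl group and one hydrogen, C6 bears one hydrogen and the new hydroxyl group, and the methyl and hydroxyl groups are trans across the new double bond as drawn. At the saddle point the reacting atoms O2, C6, C4, C3, O5 and H5 form a ring of six atoms. One level throughout, B3LYP-D3(BJ)/def2-SVP, gas phase, geometries and harmonic frequencies included; in this class one molecule passes through the saddle point; each barrier is taken from the minimum at the reactant end of the path. Zero-point energy is what a molecule's vibrations keep at absolute zero; a barrier takes in its change from starting point to saddle point. -3.8 kcal/mol: that is the correction of this step, whose barrier is 33.7 kcal/mol in electronic energy and 29.9 kcal/mol with zero-point energy. 31 steps counted for the class: a median correction of -3.7 kcal/mol, four in five between -4.4 kcal/mol and -2.2 kcal/mol; this step's correction lies inside that range. An estimate for a further step of the class: its electronic barrier with 3.7 kcal/mol taken off, give or take 1.5 kcal/mol; at least four counted steps in five bear that out. 33.7 kcal/mol less 3.7 kcal/mol leaves 30.0 kcal/mol; computed: 29.9 kcal/mol; the gap, 0.1 kcal/mol, lies inside the margin.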